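Describe the path of the step below: which bonds change, where the transition state lies and how high it stands.

The path starts from the left-hand side of the reaction `CC(C)[C:4]1=[CH:6][C@H:7]([B:2]2OCCO2)[CH:1]=[CH:5]1>>CC(C)[C:4]1=[CH:5][C@@H:1]([B:2]2OCCO2)[CH:7]=[CH:6]1`. On that side the central ring has five carbon atoms. B2, the boron atom of the boryl group, is bonded to C7, which also carries one hydrogen and is joined to C6 and C1. Double bonds join C4 to C6 and C1 to C5, and the isopropyl group stands on C4. The boryl group is itself a five-membered ring of boron, two oxygen atoms and two carbon atoms, and the drawing leaves that ring intact. On the right-hand side the boryl group stands on C1, and the isopropyl group is still on C4. Double bonds there join C4 to C5 and C6 to C7. C1 and C7 are ring neighbours, joined directly on both sides.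

Set side by side, the two structures show that B2-C1 forms and B2-C7 breaks. In the ring, C7-C6 rises to a double bond and C5-C4 rises to a double bond, while C1-C5 drops to a single bond and C4-C6 drops to a single bond. As drawn, from left to right, this step is a [1,5]-sigmatropic shift of a boryl group around a cyclopentadiene ring. The two sides of this step are mirror images of one molecule, which a drawing without stereo marks does not show: the step is degenerate.

The setting, unless another is named: electronic energy, B3LYP-D3(BJ)/def2-SVP, the gas phase, with a barrier measured from the minimum at the reactant end of the path. Here, by bond order is meant the Wiberg bond order in the IAO basis.

On the climb, the atoms to look at are B2, C1 and C7. The point at 25% of the stretch of the path in which the bonds change has an electronic energy at B3LYP-D3(BJ)/def2-SVP in the gas phase of 7.5 kcal/mol above the minimum at the reactant end of the path, with 2.10 Å for B2-C1 (bond order 0.18), 1.60 Å for B2-C7 (0.81).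

Where does the transition state lie? The transition state lies at 50% of the stretch of the path in which the bonds change. What do B2-C1 and B2-C7 look like there? The point at 50% of the stretch of the path in which the bonds change has an electronic energy at B3LYP-D3(BJ)/def2-SVP in the gas phase of 13.3 kcal/mol above the minimum at the reactant end of the path, with 1.77 Å for B2-C1 (bond order 0.51), 1.75 Å for B2-C7 (0.53). Is the transition state early, central or late? Judged by how far the bond changes have come at the transition state, 49% on average (under 40% early, over 60% late), the transition state is central; the per cent of the stretch says where it lies on the way, which is another measure. As to the shape of the path, along the path the bonds change in one stage.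

How high is the barrier? The calculation gives a barrier of 13.3 kcal/mol in electronic energy above the minimum at the reactant end of the path at B3LYP-D3(BJ)/def2-SVP in the gas phase. Beside it stands a barrier of 13.9 kcal/mol in electronic energy above the minimum at the reactant end of the path at ωB97M-V/def2-TZVP//B3LYP-D3(BJ)/def2-SVP in the gas phase.

On the descent, the atoms to look at are again B2, C1 and C7. The point at 100% of the stretch of the path in which the bonds change has an electronic energy at B3LYP-D3(BJ)/def2-SVP in the gas phase of 2.4 kcal/mol above the minimum at the reactant end of the path, with 1.59 Å for B2-C1 (bond order 0.86), 2.28 Å for B2-C7 (0.10). From the point at 100% of that stretch the energy has 2.2 kcal/mol yet to fall to the minimum at the product end of the path. The step comes out with a 0.2 kcal/mol reaction energy in electronic energy between the minima at the two ends of the path at B3LYP-D3(BJ)/def2-SVP in the gas phase.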